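`CC[S@:2](=O)[O:5][CH2:1][C:6]#[C:8]c1ccccc1Cl`

The reacting atoms sit in one short chain. S2 carries an ethyl group and a doubly bonded oxygen, and its third neighbour is O5, which links it to the methylene carbon C1. C1 is bonded to C6, and C6 is joined by a triple bond to C8. C8 bears a phenyl ring with a chlorine on the ring carbon next to the point of attachment. S2 is a stereocentre in the reactant as drawn. The step as drawn is `CC[S@:2](=O)[O:5][CH2:1][C:6]#[C:8]c1ccccc1Cl>>CC[S:2](=O)(=[O:5])[C:8](c1ccccc1Cl)=[C:6]=[CH2:1]`. As drawn, from left to right, this step is a [2,3] rearrangement of a propargyl sulfinate to an allenyl sulfone.

Read from left to right, the drawing demands this: C8-S2 forms and C1-O5 breaks. O5 stays on S2, and S2 moves its link to the carbon chain from C1, through O5, directly onto C8. In the product, S2 holds the ethyl group, two doubly bonded oxygens and C8, and it is a stereocentre no longer. C8 keeps the chlorinated ring. C8, C6 and C1 stand in a row joined by two double bonds, with C1 as a terminal methylene group. O5-S2 rises to a double bond and C6-C1 rises to a double bond, while C8-C6 is a triple bond on the left and a double bond on the right. The ethyl group and the chlorinated ring are carried along unchanged in the drawing. S2, O5, C1, C6 and C8 are the reacting atoms, and at the transition state they form a ring of five atoms.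

Numbers now enter. Throughout, unless the sentence names something else, read every energy as electronic energy at B3LYP-D3(BJ)/def2-SVP in the gas phase and every barrier as measured from the minimum at the reactant end of the path. Here by bond order is meant the Wiberg bond order in the IAO basis, by charge the IAO charge.

The two drawn bonds to read along the path are C8-S2 and C1-O5. 2% into the stretch of the path in which the bonds change, the electronic energy at B3LYP-D3(BJ)/def2-SVP in the gas phase stands at 19.1 kcal/mol above the minimum at the reactant end of the path; C8-S2 is 2.58 Å long (bond order 0.05), C1-O5 is 1.46 Å long (0.91). Where does the transition state lie along this stretch? The transition state lies at 34% of the stretch of the path in which the bonds change. How far have the forming and breaking bonds come there in bond order? At the transition state the two forming and breaking bonds stand, on average, at 46% of their change in bond order; under 40% counts as early and over 60% as late, so it is central; the per cent of the stretch measures something else, the place on the way. How high does the transition state stand? In the calculation the climb comes out as a barrier that comes to 34.0 kcal/mol above the minimum at the reactant end of the path, in electronic energy at B3LYP-D3(BJ)/def2-SVP in the gas phase. Beside it stands a barrier that comes to 33.8 kcal/mol above the minimum at the reactant end of the path, in electronic energy at ωB97M-V/def2-TZVP//B3LYP-D3(BJ)/def2-SVP in the gas phase. Along the path the bonds change in one stage.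

The pair C8-S2 and C1-O5 is then read once again. 74% into the stretch of the path in which the bonds change, the electronic energy at B3LYP-D3(BJ)/def2-SVP in the gas phase stands at 19.3 kcal/mol above the minimum at the reactant end of the path; C8-S2 is 2.02 Å long (bond order 0.57), C1-O5 is 2.51 Å long (0.05). At 74% of that stretch the path is not yet at its end: the energy there lies 19.9 kcal/mol above the minimum at the product end of the path. The calculation gives a reaction energy that comes to -0.6 kcal/mol between the minima at the two ends of the path, in electronic energy at B3LYP-D3(BJ)/def2-SVP in the gas phase. A basis as small as def2-SVP describes oxidised sulfur poorly. B3LYP-D3(BJ)/def2-SVP puts this step's reaction energy too high: on the same geometries ωB97M-V/def2-TZVP gives -12.2 kcal/mol.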